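`N#C[C:4]#[N+:1][O-:5].COC[C:7](C(=O)OC)=[CH2:2]`

A cyano group sits on C4, and it is the one substituent on the three reacting atoms of `N#C[C:4]#[N+:1][O-:5]`: C4 is triple-bonded to N1, N1 is bonded to O5, and O5 is terminal. N1 carries a formal positive charge and O5 a formal negative one, so the molecule is neutral overall. In the other molecule, `[CH2:2]=[C:7](COC)C(=O)OC`, a double bond joins C7 to C2. C7 bears two groups: a methyl ester, attached through its carbonyl carbon, and a methoxymethyl group, attached through its methylene carbon. C2 is a plain methylene end with two hydrogens and no substituent, so the two ends of this double bond are unlike, with all the substitution on C7.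

The whole change, with labels: `N#C[C:4]#[N+:1][O-:5].COC[C:7](C(=O)OC)=[CH2:2]>>COC[C@:7]1(C(=O)OC)[C:4](C#N)=[N:1][O:5][CH2:2]1`. C4-C7 forms as a new bond between the carbon carrying the cyano group and the carbon carrying the ester and the methoxymethyl group, and O5-C2 forms as a new bond between the oxygen end and the methylene end. C4-N1 drops to a double bond, and C7-C2 drops to a single bond.

The product is `COC[C@@:7]1(C(=O)OC)[CH2:2][O:5][N:1]=[C:4]1C#N`, a five-membered ring that runs C7, C4, N1, O5, C2 and back to C7, with no formal charges left. Its one ring double bond lies between C4 and N1. The cyano group stays on C4, which is now a ring carbon beside the ring nitrogen and beside C7. The ester and the methoxymethyl group both stay on C7, which also holds C4 and C2. These are four different substituents, so C7 is a quaternary stereocentre, drawn as one configuration. C2 ends up as a ring methylene between O5 and C7.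

As drawn, this reaction is a 1,3-dipolar cycloaddition of a nitrile oxide to an alkene; a card of that class is counted over 48 such reactions that we have computed ourselves, each with a path that joins its two ends; all of them are computed here along the path that bonds the substituted carbon of the alkene to the carbon end of the dipole, pair a nitrile oxide with a 1,1-disubstituted alkene, and vary in the group on the nitrile oxide's carbon and in the group on the acrylate carbon that bears the ester. A barrier counts from the separated molecules; all energies are electronic, at ωB97M-V/def2-TZVP//B3LYP-D3(BJ)/def2-SVP in the gas phase. The card's barriers have a median of 11.9 kcal/mol; eight of ten lie between 9.2 kcal/mol and 14.7 kcal/mol. With each member left out in turn, the median of the others misses its barrier by 1.8 kcal/mol on the mean and comes within two kcal/mol for 58% of them. This reaction's own estimate, made without it, is 11.8 kcal/mol. The barrier from the calculation itself is 13.6 kcal/mol. That lies inside the span of the card's middle eight tenths. The estimate came out 1.8 kcal/mol too low, a miss about as large as the card's mean error of 1.8 kcal/mol. At the saddle point, for C4-C7 eight of ten of the card's reactions have 2.20 Å to 2.29 Å, the card estimates 2.24 Å, and the calculation gives 2.28 Å; for O5-C2 eight of ten of the card's reactions have 2.11 Å to 2.25 Å, the card estimates 2.20 Å, and the calculation gives 2.25 Å. By how far its bonds have changed, this is an early transition state.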